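The question is which bonds are new and which are gone when the azide and the alkyne of this reaction combine into one product. As drawn in `C=CC[N:7]=[N+:5]=[N-:6].Fc1cccc([C:1]#[CH:3])c1>>C=CC[n:7]1[n:5][n:6][cH:3][c:1]1-c1cccc(F)c1`, an allyl group sits on N7 at one end of the azide chain; the chain runs through N5, with the formal plus charge, to N6, with the formal minus charge and no substituent. In the alkyne, C1 bears a phenyl ring with a fluorine meta to the alkyne, and C3 at the terminus bears a hydrogen. The step drawn here, read from left to right, is a 1,3-dipolar cycloaddition of an azide to an alkyne.

The left side holds two separate molecules, allyl azide and a terminal alkyne with an aryl group. The right side holds one molecule, a triazole: a single ring of five atoms, three nitrogens in a row and two carbons. Two bonds are new on the product side. N7-C1 forms, joining the nitrogen that bears the allyl group to the carbon that bears the aryl ring. N6-C3 forms, joining the unsubstituted end of the azide to the alkyne carbon that bears the hydrogen. The ring runs N7, N5, N6, C3, C1, and the allyl group and the aryl ring stand on neighbouring ring atoms. The triple bond between C1 and C3 is gone, and these two atoms are ring neighbours in the product. Of the azide's two drawn double bonds, the one between N7 and N5 is gone as well, while N5-N6 stays double in the aromatic triazole's Kekulé form, and the three nitrogens are ring members. The formal charges on N5 and N6 are gone too, and the product as drawn carries none.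

The energies are electronic, in the gas phase; the two levels differ in how the energy is computed, not in the structures: the geometries are those of B3LYP-D3(BJ)/def2-SVP; a reaction energy is the difference between the separate, relaxed molecules of the two sides. From B3LYP-D3(BJ)/def2-SVP to B3LYP-D3(BJ)/def2-TZVP this step's reaction energy goes from -75.3 kcal/mol to -66.8 kcal/mol; that is a shift of +8.5 kcal/mol. In this class, with 427 steps counted, the same change of level shifts the reaction energy by +8.2 kcal/mol in the median, by +7.1 kcal/mol to +9.3 kcal/mol in eight of ten; among those counted, this step lies inside that span. On a further step of the class, the reaction energy at B3LYP-D3(BJ)/def2-TZVP is estimated as the one at B3LYP-D3(BJ)/def2-SVP plus 8.2 kcal/mol, with a margin of 1.1 kcal/mol, that span's farthest reach from its median; what the margin covers is the shift's spread among the counted steps, not the error of either level. This step by the rule: -75.3 kcal/mol plus 8.2 kcal/mol comes to -67.1 kcal/mol; the calculation at B3LYP-D3(BJ)/def2-TZVP has -66.8 kcal/mol; the two values lie 0.3 kcal/mol apart, inside the margin.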